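Bonds to make and break in `C[Si](C)(C)C/[N:8]=[CH:7]/[CH:5]=[C:2](/C)[CH3:9]>>C[Si](C)(C)C[NH:8]/[CH:7]=[CH:5]\[C:2](C)=[CH2:9]`: H9-N8 forms and H9-C9 breaks, with hydrogen H9 going from the methyl carbon C9 to the imine nitrogen N8. The starting molecule is a conjugated imine. N8 is double-bonded to C7, C7 is singly bonded to C5, and C5 is double-bonded to C2. C7 and C5 carry one hydrogen each. C2 carries two methyl groups: C9, drawn on the same side of the C2-C5 double bond as C7, and a second methyl on the opposite side. N8 carries a trimethylsilylmethyl group, where a methylene links the nitrogen to a silicon with three methyl groups. The double bonds move along the chain as the hydrogen crosses: C9-C2 rises to a double bond, C5-C7 rises to a double bond, C2-C5 drops to a single bond, and C7-N8 drops to a single bond. The product carries the former H9 on N8 beside the trimethylsilylmethyl group, its C9 is a methylene end, and N8 and C2 are drawn cis across C5-C7.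

We have computed 38 reactions of this reaction's class ourselves and counted them into a card (the numbers of one class's reactions, counted together); as drawn, each of them is a [1,5] sigmatropic shift of hydrogen from a methyl group, cis to the imine carbon and facing the lone pair of nitrogen, to the nitrogen of a 1-azadiene, giving a dienamine; without exception they start from an aldimine of 3-methylbut-2-enal with a carbon group on nitrogen or an N-methyl aldimine of a 2-substituted 3-methylbut-2-enal. The level is ωB97M-V/def2-TZVP//B3LYP-D3(BJ)/def2-SVP in the gas phase, the energies are electronic, and a barrier counts from the minimum at the reactant end of the path. On the card the middle eight tenths of the barriers run from 28.1 kcal/mol to 29.5 kcal/mol, around a median of 28.9 kcal/mol. For a member left out, the estimate by the others' median lies 0.5 kcal/mol from its calculated barrier on the mean; it comes within two kcal/mol for 100% of the members. Made without this reaction, the estimate is 29.0 kcal/mol. Calculated, this reaction's barrier is 28.8 kcal/mol. That lies inside the span of the card's middle eight tenths. The estimate came out 0.2 kcal/mol too high, a miss smaller than the card's mean error of 0.5 kcal/mol. At the saddle point, the card has H9-N8 between 1.31 Å and 1.33 Å in eight of ten reactions and estimates 1.32 Å; calculated: 1.31 Å; the card has H9-C9 between 1.39 Å and 1.41 Å in eight of ten reactions and estimates 1.40 Å; calculated: 1.41 Å.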